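The question is how the two molecules exchange bonds in `C=[CH:1][N:6](C)O.N[CH:3]=[O:4]>>C=[CH:1][O:4][C@H:3](N)[N:6](C)O`, and how high the barrier of this exchange stands.

In `C=[CH:1][N:6](C)O`, N6 bears a methyl group and a hydroxyl group and is joined to C1, the inner carbon of a vinyl group. In `N[CH:3]=[O:4]`, C3 bears an amino group and a hydrogen and is double-bonded to the oxygen O4. In `C=[CH:1][O:4][C@H:3](N)[N:6](C)O`, the vinyl group sits on O4, while C3 bears the amino group, a hydrogen, O4 and N6. The methyl and hydroxyl groups stay on N6 across the arrow. Read from the drawn structures, N6-C3 forms and C1-O4 forms, N6-C1 breaks, and C3-O4 drops to a single bond. The reacting atoms C1, N6, C3 and O4 form a ring of four atoms at the transition state.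

From these structures one would expect a four-centre exchange. The forecaster judged such a path to be electronically disfavoured. It reasoned that the polar character of the partners would decide the sequence. N6 should act as the nucleophile through its lone pair, and C3 should be the only electrophilic site. The forecaster pictured N6 moving toward C3 at the outset, with the carbon-oxygen double bond lengthening while N6-C1 would stay intact. O4 should then swing toward C1 once it carried enough charge, and N6-C1 should cleave as C1-O4 closed. The forecaster therefore expected N6-C3 to change before C1-O4, on a path with two recognisable stages. It thought the transfer of O4 onto the trigonal carbon C1 would be slow, and it concluded that the transition state would be late.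

Two conventions are needed for the numbers along the path. Barriers are counted from the complex of the two partners; unless something else is named they are given in electronic energy, in the gas phase, at B3LYP-D3(BJ)/def2-SVP. For the bonds, bond orders are Wiberg bond orders in the IAO basis.

In the calculated path, the place to begin is the set of distances among the four reacting atoms. 1% into the stretch of the path in which the bonds change, the electronic energy at B3LYP-D3(BJ)/def2-SVP in the gas phase stands at 9.8 kcal/mol above the complex of the two partners; N6-C3 is 2.23 Å long (bond order 0.14), C1-O4 is 2.65 Å long (0.00), N6-C1 is 1.39 Å long (1.09).

Where does the transition state lie on this stretch? The transition state comes at 63% of the stretch of the path in which the bonds change. For this saddle point the calculation finds a barrier in electronic energy above the complex of the two partners at B3LYP-D3(BJ)/def2-SVP in the gas phase that comes to 58.3 kcal/mol. Beside it stands a barrier in electronic energy above the complex of the two partners at ωB97M-V/def2-TZVP//B3LYP-D3(BJ)/def2-SVP in the gas phase that comes to 55.1 kcal/mol. The blind forecast of 45.0 kcal/mol for the barrier in electronic energy above the complex of the two partners at B3LYP-D3(BJ)/def2-SVP in the gas phase lies 13.3 kcal/mol under the calculated value.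

What does the molecule look like at the saddle point? Two comparisons among the changing bonds describe it. At the transition state, N6-C3 is further along than C1-O4, and N6-C3 is further along than N6-C1 at the transition state. As to the position of the saddle point, the blind forecast that the transition state would be late does not hold: judged by how far the bond changes have come, the transition state is central.

Do the bonds change together or one after the other? In the calculation, N6-C3 reaches half of its change at 33% of the stretch of the path in which the bonds change. For the other new bond, C1-O4 reaches half of its change at 62% of that stretch. For the bond that breaks, N6-C1 reaches half of its change at 65% of that stretch. The blind forecast that N6-C3 would change before C1-O4 along the path holds: along the path C1-O4 lags behind N6-C3. Along the path N6-C1 lags behind N6-C3. On the shape of the profile, the blind forecast that the path would run in two stages does not hold: the path runs in one stage.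

Past the saddle point, the same three bonds are again the ones to inspect. 75% into the stretch of the path in which the bonds change, the electronic energy at B3LYP-D3(BJ)/def2-SVP in the gas phase stands at 52.0 kcal/mol above the complex of the two partners; N6-C3 is 1.50 Å long (bond order 0.90), C1-O4 is 1.56 Å long (0.79), N6-C1 is 1.87 Å long (0.36).

The point at 75% of that stretch is not the path's end: its energy stands 39.3 kcal/mol above the minimum at the product end of the path. The calculation gives a 12.7 kcal/mol reaction energy in electronic energy between the minima at the two ends of the path at B3LYP-D3(BJ)/def2-SVP in the gas phase.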